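`C[C:6]1=[C:2](c2ccc(F)cc2)[O:3][C:5](=[O:8])[C:9]1=[O:7]`

The bonds to be made and broken lie among the labelled atoms O3, C5, C9, C2, C6 and O8 of this reaction: `C[C:6]1=[C:2](c2ccc(F)cc2)[O:3][C:5](=[O:8])[C:9]1=[O:7]>>C[C:6]([C:2](c1ccc(F)cc1)=[O:3])=[C:9]=[O:7].[C-:5]#[O+:8]`. As drawn, from left to right, this step is a loss of carbon monoxide from a furan-2,3-dione to an alpha-oxoketene.

What are you looking at on the left? A five-membered ring of C2, O3, C5, C9 and C6, with O3 as its one ring oxygen. C5 carries O8 as a carbonyl group and C9 carries O7 the same way, so the two carbonyl carbons stand side by side in the ring, joined by C5-C9. O3 links C5 to C2. C2 bears a para-fluorophenyl group, C6 bears a methyl group, and a double bond joins C2 and C6.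

Which bonds break? Two of them: O3-C5 and C5-C9. Both belong to C5, so C5 leaves the ring with O8 as its only partner, and C5-O8 rises to a triple bond: that pair is the carbon monoxide. Which bonds form between atoms that were apart? None. Everything else you see is a change of order on a bond already drawn. O3-C2 rises to a double bond, and C2 is now a ketone carbon bearing the para-fluorophenyl group. C6-C2 drops to a single bond and C9-C6 rises to a double bond, so C6, with its methyl group, now opens a ketene unit that runs through C9 to O7. C9-O7 is drawn double on both sides.

Barriers from the reactant at its lowest located minimum, in electronic energy, in the gas phase, on geometries optimised at B3LYP-D3(BJ)/def2-SVP. The barrier of this step: 35.8 kcal/mol at B3LYP-D3(BJ)/def2-SVP; 31.5 kcal/mol at B3LYP-D3(BJ)/def2-TZVP; the move, -4.3 kcal/mol. Eight of ten of the 219 steps of its class computed alike show a move between -4.3 kcal/mol and -2.9 kcal/mol, with a median of -3.4 kcal/mol: this step lies at the lower edge of that span. Add the class's median to a barrier at B3LYP-D3(BJ)/def2-SVP: in eight of ten or more of these steps the sum lay within 0.9 kcal/mol of the barrier at B3LYP-D3(BJ)/def2-TZVP; on a next step of the class allow for as much. On this step itself 35.8 kcal/mol with the median added gives 32.4 kcal/mol, 0.9 kcal/mol from the 31.5 kcal/mol at B3LYP-D3(BJ)/def2-TZVP: within that allowance.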